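On seeing `N#C[C@@H]1C[C@@H:3]1[CH:6]=O` beside its products, the forecaster thought of a tight four-centre loss of dihydrogen from an aldehyde. The formyl hydrogen H6 sits on C6, and the ring hydrogen H3 sits on the neighbouring ring carbon C3. In the products, `[H][H]` and `N#C[C@@H]1CC1=C=O`, the two hydrogens are bonded to each other and the two carbons are drawn with a double bond.

How high would the barrier be? The forecaster reasoned that two strong bonds to hydrogen must be given up in an arrangement with poor orbital overlap. It reasoned that steps of this class are costly. The forecaster thought that placing the new double bond on the three-membered ring would make the product more costly than an open-chain one. The cyano group on the other ring carbon was expected to give no real help. The barrier should therefore sit at the class value or somewhat above it, the forecaster concluded.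

What would the saddle point look like? The forecaster reasoned that an energetically costly product should give a transition state that resembles the product. It expected the formyl bond C6-H6 to be well stretched there, and it expected H6-H3 to be short already. The forecaster concluded that the transition state would be late.

Bond orders (Wiberg, IAO basis) and IAO charges are ours, at B3LYP-D3(BJ)/def2-SVP on the geometries of the data set of Grambow, Pattanaik and Green, as is any energy named at that level. The saddle point and the energies at ωB97X-D3/def2-TZVP are that set's own: electronic energies in the gas phase, each side as the set optimised it, the molecules of a side together as one complex. The set checked that the motion of the imaginary mode fits the bonds that change, and it reports no path followed down from the saddle point.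

What do the drawn structures ask of the atoms? H6-H3 forms, C6-H6 breaks, C3-H3 breaks, and C6-C3 rises to a double bond. At the saddle point the reacting atoms H6, H3, C3 and C6 form a ring of four.

How long is the new bond there? The optimised structure has H6-H3 measuring 0.99 Å at the transition state, set against H6-H3 measuring 0.75 Å in the products' complex. On this distance, the blind forecast of 1.05 Å for H6-H3 at the transition state was 0.06 Å too long, which counts as a hit.

What of the formyl bond? The geometries show C6-H6 measuring 1.11 Å in the reactant and C6-H6 measuring 1.36 Å at the transition state. The forecast of 1.50 Å for C6-H6 was 0.14 Å too long, which counts as a hit.

And the ring bond to hydrogen? For it the calculation finds C3-H3 measuring 1.08 Å in the reactant and C3-H3 measuring 1.60 Å at the transition state. Between the two breaking bonds, C6-H6 at the transition state, 1.36 Å, is shorter than C3-H3, 1.60 Å.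

How far has each bond come, counted in bond order? The analysis assigns a bond order of 0.33 for H6-H3 at the transition state, a bond order of 0.46 for C6-H6 and a bond order of 0.26 for C3-H3. The carbon-carbon link shows a bond order of 1.35 for C6-C3. In shares: H6-H3 stands at 32% of its change in bond order, and C6-H6 stands at 49% of its change in bond order. For the third bond, C3-H3 stands at 72% of its change in bond order. At the transition state, C3-H3 is further along than C6-H6, and C3-H3 is further along than H6-H3 at the transition state. On average the three forming and breaking bonds stand at 51% of their change in bond order at the transition state. Regarding the position of the saddle point, the blind forecast that the transition state would be late does not hold: the saddle point is central.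

Do the charges on the two hydrogens differ between the pictures? The charge analysis puts 0.10 e on H6 in the reactant and 0.06 e on H6 at the transition state. For the ring hydrogen it has 0.16 e on H3 in the reactant and 0.20 e on H3 at the transition state.

What are the energies? The products come with a 47.0 kcal/mol reaction energy. For the way back the data set has a reverse barrier of 48.9 kcal/mol above the products' complex. The forward climb comes out as a barrier above the reactant that comes to 95.9 kcal/mol. For this height, the blind forecast of 90.0 kcal/mol for the barrier was 5.9 kcal/mol too low.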